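Notes to self, for later. Start at the reactant end of the path, with the structures as drawn: `[CH:5]#[N+:1][NH-:9].Brc1ccc(C[C:4]#[CH:6])cc1>>Brc1ccc(C[c:4]2[nH:9][n:1][cH:5][cH:6]2)cc1`.

As drawn, from left to right, this step is a 1,3-dipolar cycloaddition of a nitrile imine to an alkyne.

Take the left side atom by atom. In the first partner, C5 is a terminal carbon with one hydrogen, and it is triple-bonded to N1. N1 carries the formal plus charge and is singly bonded to N9, which has one hydrogen and the formal minus charge. In the second partner, C4 and C6 are joined by a triple bond. C6 is the terminal carbon with its hydrogen, and C4 carries the methylene group that links it to the para-bromophenyl ring.

Now the right side. There is a ring of five atoms, running C4, N9, N1, C5, C6 and back to C4. The chain C5, N1, N9 supplies three of these atoms, and C4 and C6 supply the other two. The hydrogen stays on N9 and the benzyl arm stays on C4. The carbon-bromine bond and the bromophenyl ring are drawn alike on both sides.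

Two bonds form: C5-C6 joins the two terminal carbons, and N9-C4 joins the nitrogen that bears the hydrogen to the alkyne carbon that bears the arm. So the ring closes at both of these places in the same step.

For all that comes next, unless something else is named, barriers are counted from the complex of the two partners and given in electronic energy, in the gas phase, at B3LYP-D3(BJ)/def2-SVP. Also, by bond order is meant the Wiberg bond order in the IAO basis, by charge the IAO charge.

Where on the path does the transition state lie? The transition state is reached at 21% of the stretch of the path in which the bonds change. At that point, look at the pairs C5 with C6 and N9 with C4. 21% of the way along the stretch of the path in which the bonds change, the electronic energy at B3LYP-D3(BJ)/def2-SVP in the gas phase lies 10.8 kcal/mol above the complex of the two partners; C5-C6 measures 2.30 Å (bond order 0.25), N9-C4 measures 2.45 Å (0.18).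

How high is the climb to it? The climb comes out as a barrier that comes to 10.8 kcal/mol in electronic energy above the complex of the two partners at B3LYP-D3(BJ)/def2-SVP in the gas phase. Right beside it stands a barrier that comes to 12.5 kcal/mol in electronic energy above the complex of the two partners at ωB97M-V/def2-TZVP//B3LYP-D3(BJ)/def2-SVP in the gas phase.

How far have the two forming bonds changed at the transition state? At the transition state the two forming bonds stand, on average, at 16% of their change in bond order; under 40% counts as early and over 60% as late, so it is early; the per cent of the stretch measures something else, the place on the way.

On the overall form of the profile, the path has a single stage.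

Then back to the same pairs, C5 with C6 and N9 with C4. 99% of the way along the stretch of the path in which the bonds change, the electronic energy at B3LYP-D3(BJ)/def2-SVP in the gas phase lies 95.7 kcal/mol below the complex of the two partners; C5-C6 measures 1.45 Å (bond order 1.27), N9-C4 measures 1.46 Å (1.17).

From the point at 99% of that stretch the energy has 9.0 kcal/mol yet to fall to the minimum at the product end of the path. The step has a reaction energy that comes to -104.7 kcal/mol in electronic energy between the minima at the two ends of the path at B3LYP-D3(BJ)/def2-SVP in the gas phase.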